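On seeing `O=C1c2c(CC(C)(C)C1)n(-[c:4]1ccc([c:1]([cH:3]1)NCCOC)C(=O)N)c(c2)C.[CH3:2]>>[C:4]1(n2c(cc3c2CC(C)(C)CC3=O)C)[C@@H:3]([CH3:2])[C:1](=C(C=C1)C(N)=O)NCCOC`, the forecaster reasoned that the methyl radical would attack C3 and bond there. In kind, the step is an attack of a small carbon radical on a carbon of a six-membered aromatic ring. The forecaster argued that the step would cost the ring its aromatic character and gain a carbon-carbon bond. That trade should release energy and give a fairly early transition state. The forecaster pictured C3 flanked by the amino-bearing C1 and the pyrrole-bearing C4. The unpaired electron of the adduct should spread onto both of those carbons. The forecaster reasoned that the nitrogen lone pairs would help to stabilise it there. That help should bring the barrier somewhat below the one for plain benzene. Only part of the product's stabilisation should show up at an early transition state. The forecaster assumed that the pyrrole ring and the amino side chain would hinder the approach slightly. The forecaster judged that penalty minor for a radical as small as methyl. Polar effects should be small too. The forecaster concluded that the barrier would sit slightly under the plain benzene value. The forming bond should be long, as befits an early radical addition.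

From here on, counting starts at the separated molecules, with gas-phase electronic energy. A neural network potential named OrbMol v2 yielded both geometries and energies. Addition of the methyl radical to the substrate costs a barrier of 5.4 kcal/mol. The blind forecast of 7.0 kcal/mol for the barrier was 1.6 kcal/mol too high. One starting conformer lies behind the barrier.

Now back to the drawing. In the product, C3 carries four single bonds: to hydrogen, to the methyl carbon C2, to C1 and to C4. C3-C4 becomes single, and so does C1-C3. As drawn, the product has C1 double-bonded to the amide-bearing carbon, a second double bond further round the ring, and the unpaired electron on C4. The two ring bonds at C3 are therefore worth reading one picture at a time. Inside the ring the computation gives C3-C4 at 1.38 Å in the path's first minimum and a C1-C3 distance of 1.41 Å at the reactant end. Next come a C3-C4 distance of 1.40 Å at the transition state and a C1-C3 distance of 1.43 Å at the transition state. Then a C3-C4 distance of 1.50 Å at the path's end and a C1-C3 distance of 1.51 Å in the path's last minimum complete the ring. For the new bond, the optimised structures have C3-C2 measuring 1.55 Å at the product end and a C3-C2 distance of 2.20 Å at the transition state. The forecast of 2.31 Å for C3-C2 lay 0.11 Å too long. The potential mimics ωB97M-V with def2-TZVPD. A correction fitted to DFT on similar steps raised the energy of the separated reactants by four tenths of a kcal/mol.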